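In `C=C/[CH:8]=[N+:9](/C)[O-:6].C[C:1]#[C:7]C(F)F>>C=C[C@@H:8]1[N:9](C)[O:6][C:7](C(F)F)=[C:1]1C`, two bonds have to be made, C8-C1 and O6-C7, and no atom parts company with any other. As drawn, from left to right, this step is a 1,3-dipolar cycloaddition of a nitrone to an alkyne.

Take the left side as a chemist would, one molecule at a time. The nitrone is `C=C/[CH:8]=[N+:9](/C)[O-:6]`. Its carbon, C8, is double-bonded to N9 and carries one hydrogen and a vinyl group. N9 carries a methyl group and the formal positive charge, and it is bonded to O6, which carries the formal negative charge. The alkyne is `C[C:1]#[C:7]C(F)F`. Its two carbons, C1 and C7, are joined by the triple bond and have no hydrogen on them. C1 carries a methyl group. C7 carries a difluoromethyl group, whose carbon holds two fluorines and one hydrogen.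

Now join them the way the drawing does. C8 of the nitrone bonds to C1, the alkyne carbon with the methyl group, and O6 bonds to C7, the alkyne carbon with the difluoromethyl group. The opposite pairing of the two ends is not the one drawn here. At the saddle point the reacting atoms C8, N9, O6, C7 and C1 form a ring of five atoms.

On the right side stands `C=C[C@@H:8]1[N:9](C)[O:6][C:7](C(F)F)=[C:1]1C`. Its ring runs C8, N9, O6, C7, C1 and back to C8, five atoms in all, and the formal charges are gone. C8-N9 drops to a single bond, and C8 now has four different neighbours: hydrogen, the vinyl group, N9 and C1. It is drawn as a stereocentre with one definite configuration. The triple bond C1-C7 is a double bond in the product, inside the ring, with the methyl group on C1 and the difluoromethyl group on C7. N9 keeps its methyl group and stays bonded to O6, which gives a nitrogen-oxygen link in the ring. The double bond of the vinyl group is drawn the same on both sides and stands next to the ring on C8.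

Counted from the complex of the two partners, the energies are electronic, at B3LYP-D3(BJ)/def2-SVP in the gas phase; how far a bond has come is measured by the share made of its change in Wiberg bond order from end to end of the path. 19.4 kcal/mol is the barrier, -31.5 kcal/mol the reaction energy. The saddle point in numbers: C8-C1 2.23 Å (bond order 0.32) and O6-C7 2.00 Å (bond order 0.36). On the mean the two forming bonds have come 34% of their way at the saddle point; the 258 steps of its class computed alike show a median of 31%, eight of ten between 28% and 33%: this step lies at the upper edge of that span, within a point of its end. Halved at the median of their reaction energies, -43.2 kcal/mol, these steps show a median of 29% at the saddle points of the more downhill half and of 32% in the other half: in this class the bonds have come less far at the saddle points of the more downhill steps; this step is of the less downhill half. Beside two other classes computed alike, from the most downhill on, each with its median reaction energy and the median of how far the bonds have come at its saddle points: this step's own class, 258 steps: -43.2 kcal/mol, 31%; 507 steps of the kind a 1,3-dipolar cycloaddition of an azide to an alkene: -20.3 kcal/mol, 35%; 51 steps of the kind a ring opening of an aziridine to an azomethine ylide: -1.2 kcal/mol, 58%. In this step's class the bonds have come within 3 points of the class's median in eight of ten or more of the steps: so much to allow for on a next step of the class; less far the more downhill that next step is. At the more reliable ωB97M-V/def2-TZVP the median reaction energy for the ring opening of an aziridine to an azomethine ylide would be about +7 kcal/mol in place of -1.2 kcal/mol, so over half of the steps counted for it are uphill, not downhill.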